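Start with what the drawing alone can tell. One molecule is `CC(C)(C)[CH:6]=[N+:7]=[N-:9]`: C6 carries a tert-butyl group and one hydrogen, and it is joined to N7, which is joined to the terminal N9. N7 bears the formal positive charge and N9 the formal negative one. The other molecule is `CO[C:3]#[CH:8]`: a triple bond joins C3 and C8, with a methoxy group on C3 and a bare hydrogen on C8.

What has to be decided? C6 and N9 are the two ends of the diazo unit, C3 and C8 are the two ends of the triple bond, and each end of one must bond to an end of the other. Either pairing closes a ring of five atoms. One pairing is the path called substituted carbon at carbon: `CC(C)(C)[CH:6]=[N+:7]=[N-:9].CO[C:3]#[CH:8]>>CO[C:3]1=[CH:8][N:9]=[N:7][C@@H:6]1C(C)(C)C`. Here C6-C3 forms and N9-C8 forms, which puts the methoxy-bearing C3 right beside C6 and its tert-butyl group. The other pairing is the path called substituted carbon at nitrogen: `CC(C)(C)[CH:6]=[N+:7]=[N-:9].CO[C:3]#[CH:8]>>CO[C:3]1=[CH:8][C@H:6](C(C)(C)C)[N:7]=[N:9]1`. Here C6-C8 forms and N9-C3 forms, which leaves C6 beside the hydrogen-bearing C8 and puts C3 beside N9. In both drawn products C6-N7 drops to a single bond and C3-C8 drops to a double bond. Nothing in the drawing settles how high either barrier is.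

What could be guessed from these structures alone? The forecaster reasoned that the tert-butyl group would make C6 a strongly nucleophilic end of the dipole. It reasoned, mistakenly, that the oxygen on C3 would push density onto C3 and would leave C8 as the electrophilic end of the alkyne; in fact the oxygen pushes density onto C8, making that the nucleophilic end. From the forecaster's supposed match one would expect C6 to bond to C8, with N9 closing onto C3. The forecaster argued that C6 bonding to C3 would bring the tert-butyl group alongside the methoxy group. The forecaster expected that the substituted carbon at nitrogen path would have the lower barrier. It thought that the frontier interaction in the opposite sense would partly cancel the main one, which would keep the gap between the barriers moderate.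

Now the heights have to be brought in. Unless something else is named, an energy here is an electronic energy at ωB97M-V/def2-TZVP on geometries from B3LYP-D3(BJ)/def2-SVP in the gas phase and a barrier is counted from the separated molecules. The blind forecast that the substituted carbon at nitrogen path would have the lower barrier does not hold: the barrier in electronic energy above the separated molecules at ωB97M-V/def2-TZVP//B3LYP-D3(BJ)/def2-SVP in the gas phase on the substituted carbon at nitrogen path, 14.9 kcal/mol, is higher than that on the substituted carbon at carbon path, 12.2 kcal/mol. On the size of the separation, the blind forecast of 3.0 kcal/mol for the gap by which the substituted carbon at nitrogen path would lie below the other, both barriers taken in electronic energy above the separated molecules at ωB97M-V/def2-TZVP//B3LYP-D3(BJ)/def2-SVP in the gas phase, came out 5.7 kcal/mol too large.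

What may a careful reader write down from this? The substituted carbon at carbon path is favoured over the substituted carbon at nitrogen path, of the paths computed. In the calculation, the barrier in electronic energy above the separated molecules at ωB97M-V/def2-TZVP//B3LYP-D3(BJ)/def2-SVP in the gas phase of the substituted carbon at nitrogen path lies 2.7 kcal/mol above that of the substituted carbon at carbon path.

What do the saddle points themselves look like? Each has its reacting atoms in a ring of five, and a scale is needed to compare them. Bond orders are Wiberg bond orders in the IAO basis, at B3LYP-D3(BJ)/def2-SVP. Take C6-C3 and N9-C8: C6-C3 stands at 29% of its change in bond order at the transition state of the substituted carbon at carbon path, and N9-C8 stands at 19% of its change in bond order. The rival pair is C6-C8 and N9-C3: C6-C8 stands at 27% of its change in bond order at the transition state of the substituted carbon at nitrogen path, and N9-C3 stands at 19% of its change in bond order.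

Where on each path does the saddle point stand? The transition state is early in both paths. And do the two paths part when the forming bonds are taken as a pair? The two paths are about the same in the mean share of their change in bond order that the two forming bonds have made and the synchronicity, all at the transition state.

The other end of each path remains: how much energy do the products release? The reaction energy in electronic energy between the separate, relaxed molecules of the two sides at ωB97M-V/def2-TZVP//B3LYP-D3(BJ)/def2-SVP in the gas phase on the substituted carbon at carbon path, -68.6 kcal/mol, and that on the substituted carbon at nitrogen path, -68.7 kcal/mol, are about the same.

A last doubt concerns the level that supplied the geometries: how do the barriers look there? The barrier in electronic energy above the separated molecules at B3LYP-D3(BJ)/def2-SVP in the gas phase on the substituted carbon at nitrogen path, 10.8 kcal/mol, is higher than that on the substituted carbon at carbon path, 8.8 kcal/mol.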